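`N#CC[C:7]#[N+:6][S-:2].CC[C:1](C=O)=[CH2:4]`

Which bonds between C7, C4, S2 and C1 have to be made, and which broken, in `N#CC[C:7]#[N+:6][S-:2].CC[C:1](C=O)=[CH2:4]>>CC[C@:1]1(C=O)[S:2][N:6]=[C:7](CC#N)[CH2:4]1`?

The step drawn here, read from left to right, is a 1,3-dipolar cycloaddition of a nitrile sulfide to an alkene.

Two bonds form, C7-C4 and S2-C1. No pair of atoms bonded on the left stands unbonded on the right. C4-C1 drops to a single bond, and C7-N6, drawn triple on the left, is drawn double on the right.

What are the two molecules on the left? `N#CC[C:7]#[N+:6][S-:2]` is the nitrile sulfide: S2 carries the formal negative charge, N6 the formal positive charge, and C7 a cyanomethyl group. `[CH2:4]=[C:1](C=O)CC` is the alkene: C4 is its terminal methylene carbon, and C1 carries an ethyl group and a formyl group.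

What stands on the right? The product is one uncharged molecule, `CC[C@@]1(C=O)CC(CC#N)=NS1`. Its ring is five-membered and holds one sulfur, one nitrogen and three carbons.

What sits at the reacting atoms in the product? C1 is bonded to S2 and C4; with the ethyl and formyl groups it has four different neighbours, and the product is drawn as one enantiomer. C4 stands in the ring as a methylene carbon between C1 and C7.

Electronic energies in the gas phase are used throughout; one set of geometries, optimised at B3LYP-D3(BJ)/def2-SVP, serves both levels; each reaction energy is taken between the separate, relaxed molecules of the two sides.

This step's reaction energy reads -39.5 kcal/mol at B3LYP/def2-SVP and -49.2 kcal/mol at B3LYP-D3(BJ)/def2-SVP: the reaction energy shifts by -9.7 kcal/mol.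

Among the 792 steps counted for this class, the same change of level shifts the reaction energy by -10.1 kcal/mol in the median, by -11.9 kcal/mol to -8.1 kcal/mol in eight of ten; among those counted, this step lies inside that span.

With a further step of this class in hand, take 10.1 kcal/mol off the value at B3LYP/def2-SVP, and the result estimates that step's reaction energy at B3LYP-D3(BJ)/def2-SVP; 2.0 kcal/mol is the margin (how far that span reaches from its median); such a margin covers the move from one level to the other and says nothing of the error left at the second.

Applied to this step, the rule turns -39.5 kcal/mol into -49.6 kcal/mol (less 10.1 kcal/mol), against -49.2 kcal/mol at B3LYP-D3(BJ)/def2-SVP; the two values lie 0.4 kcal/mol apart, inside the margin. This step's reaction energy is better taken from ωB97M-V/def2-TZVP, which on the same geometries gives -57.4 kcal/mol.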